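The ring in which the bonds change, at the saddle point of `C=CC[N+:3](=[CH2:5])[O-:4].C1CC([CH:9]=[CH2:6])C1>>C=CC[N:3]1[CH2:5][C@H:9](C2CCC2)[CH2:6][O:4]1`, has five atoms: N3, C5, C9, C6 and O4. As drawn, from left to right, this step is a 1,3-dipolar cycloaddition of a nitrone to an alkene. What can be read off the drawing comes next. In the reactant `C=CC[N+:3](=[CH2:5])[O-:4]`, N3 carries O4, the methylene carbon C5 and an allyl group. In `[CH2:6]=[CH:9]C1CCC1`, C9 bears the cyclobutyl group and C6 is the methylene end. Two bonds form, C5-C9 and O4-C6. C5-N3 drops to a single bond, and C9-C6 drops to a single bond. The shape at the saddle point is endo, with cyclobutyl as the reference group.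

A barrier belongs to a level, so what has to be known is the level of the geometry. The saddle point and the minima on both sides were optimised at B3LYP-D3(BJ)/def2-SVP in the gas phase, and every other level is a single point on those geometries. Two questions stay open. What does each level give for the barrier, and how far does each number lie from that of the geometry's own level?

For the energies, what follows is electronic energy at B3LYP-D3(BJ)/def2-SVP in the gas phase, with each barrier counted from the separated molecules, wherever nothing else is named. The starting number is a barrier of 7.2 kcal/mol at B3LYP-D3(BJ)/def2-SVP in the gas phase, in electronic energy, above the separated molecules. Begin the single points with the same functional name, where the calculation has a barrier of 16.6 kcal/mol at B3LYP/def2-SVP//B3LYP-D3(BJ)/def2-SVP in the gas phase, in electronic energy, above the separated molecules. Another functional name and another basis set bring a barrier of 8.5 kcal/mol at M06-2X/6-31G(d)//B3LYP-D3(BJ)/def2-SVP in the gas phase, in electronic energy, above the separated molecules. A third functional name, on the basis set of the geometry's level, brings a barrier of 9.0 kcal/mol at ωB97X-D/def2-SVP//B3LYP-D3(BJ)/def2-SVP in the gas phase, in electronic energy, above the separated molecules. That same name on a second basis set brings a barrier of 11.8 kcal/mol at ωB97X-D/6-311+G(d,p)//B3LYP-D3(BJ)/def2-SVP in the gas phase, in electronic energy, above the separated molecules.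

A careful reader also asks for the other end of the step, taken level by level in the same order. The geometry's own level has a -30.8 kcal/mol reaction energy at B3LYP-D3(BJ)/def2-SVP in the gas phase, in electronic energy, between the separate, relaxed molecules of the two sides. The single point with the same functional name has a -23.2 kcal/mol reaction energy at B3LYP/def2-SVP//B3LYP-D3(BJ)/def2-SVP in the gas phase, in electronic energy, between the separate, relaxed molecules of the two sides. The next name gives a -41.2 kcal/mol reaction energy at M06-2X/6-31G(d)//B3LYP-D3(BJ)/def2-SVP in the gas phase, in electronic energy, between the separate, relaxed molecules of the two sides. The third name shows a -38.4 kcal/mol reaction energy at ωB97X-D/def2-SVP//B3LYP-D3(BJ)/def2-SVP in the gas phase, in electronic energy, between the separate, relaxed molecules of the two sides on the geometry's basis set. On the second basis set it shows a -33.6 kcal/mol reaction energy at ωB97X-D/6-311+G(d,p)//B3LYP-D3(BJ)/def2-SVP in the gas phase, in electronic energy, between the separate, relaxed molecules of the two sides.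

Now the second question, for the barrier alone. Taking the same functional name again, set against B3LYP-D3(BJ)/def2-SVP, B3LYP/def2-SVP//B3LYP-D3(BJ)/def2-SVP raises the barrier, counted from the separated molecules, by 9.4 kcal/mol; both barriers are in electronic energy in the gas phase. For the next name, set against B3LYP-D3(BJ)/def2-SVP, M06-2X/6-31G(d)//B3LYP-D3(BJ)/def2-SVP raises the barrier, counted from the separated molecules, by 1.3 kcal/mol; both barriers are in electronic energy in the gas phase. On the geometry's basis set, the third name gives this: set against B3LYP-D3(BJ)/def2-SVP, ωB97X-D/def2-SVP//B3LYP-D3(BJ)/def2-SVP raises the barrier, counted from the separated molecules, by 1.8 kcal/mol; both barriers are in electronic energy in the gas phase. Last stands the second basis set, where set against B3LYP-D3(BJ)/def2-SVP, ωB97X-D/6-311+G(d,p)//B3LYP-D3(BJ)/def2-SVP raises the barrier, counted from the separated molecules, by 4.6 kcal/mol; both barriers are in electronic energy in the gas phase.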